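`N#CC[C:5]#[N+:6][S-:4].FC(F)(F)/[N:9]=[CH:1]/c1ccccc1`

Between the two reactions one group changes, the group on C5: cyanomethyl in one member, difluoromethyl in the other. With cyanomethyl the reaction is `N#CC[C:5]#[N+:6][S-:4].FC(F)(F)/[N:9]=[CH:1]/c1ccccc1>>N#CC[C:5]1=[N:6][S:4][C@H:1](c2ccccc2)[N:9]1C(F)(F)F`; with difluoromethyl it is `FC(F)[C:5]#[N+:6][S-:4].FC(F)(F)/[N:9]=[CH:1]/c1ccccc1>>FC(F)[C:5]1=[N:6][S:4][C@@H:1](c2ccccc2)[N:9]1C(F)(F)F`. The partner `FC(F)(F)/N=C/c1ccccc1` is the same in both.

Where does the group sit relative to the reacting atoms? C5 is joined to N6, and N6 to S4, with a formal positive charge on N6 and a formal negative one on S4. The partner holds N9 and C1 in a double bond, with the trifluoromethyl group on N9 and the phenyl ring on C1. C5-N9 forms, S4-C1 forms, C5-N6 drops from a triple to a double bond, and N9-C1 drops to a single bond. The product holds a five-membered ring. The varied group stands directly on C5, an atom that gains a bond.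

What does the swap do to the barrier? And what happens at the two new bonds and at C5?

For the energies of this step, barriers are counted from the separated molecules; unless something else is named they are given in electronic energy, in the gas phase, at ωB97M-V/def2-TZVP//B3LYP-D3(BJ)/def2-SVP. From the cyanomethyl member to the difluoromethyl member the barrier in electronic energy above the separated molecules at ωB97M-V/def2-TZVP//B3LYP-D3(BJ)/def2-SVP in the gas phase goes up by 1.6 kcal/mol, from 0.5 kcal/mol to 2.1 kcal/mol.

Now the two transition states, bond by bond. Throughout, by bond order is meant the Wiberg bond order in the IAO basis, by charge the IAO charge, at B3LYP-D3(BJ)/def2-SVP. The transition state is early in both members.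

C5-N9 is the new bond at the atom that carries the group, and S4-C1 is its partner in the ring closure. What are the two distances? The calculation finds lengths of 2.06 Å for C5-N9 and 2.73 Å for S4-C1 at the transition state of the cyanomethyl member, beside lengths of 2.03 Å for C5-N9 and 2.79 Å for S4-C1 at the transition state of the difluoromethyl member. Several quantities can be set side by side at once: the two members are about the same in the C5-N9 distance, the charge on S4, the charge on N9 and the charge on C1, all at the transition state.

S4 is two bonds away from C5, along the chain through N6. For the new bond at S4, S4-C1 at the transition state of the cyanomethyl member, 2.73 Å, is shorter than that bond at the transition state of the difluoromethyl member, 2.79 Å.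

How evenly do the two new bonds change in the cyanomethyl member? C5-N9 and S4-C1 are about equally far along at the transition state of the cyanomethyl member.

Back at the atom that carries the group, what charge sits there? The charge on C5 at the transition state of the difluoromethyl member, 0.11 e, is more negative than that at the transition state of the cyanomethyl member, 0.16 e.

Where does each member end up, once the ring has closed? The reaction energy in electronic energy between the separate, relaxed molecules of the two sides at ωB97M-V/def2-TZVP//B3LYP-D3(BJ)/def2-SVP in the gas phase for the cyanomethyl member, -46.6 kcal/mol, and that for the difluoromethyl member, -45.8 kcal/mol, are about the same.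

Each member has a second value for its barrier, and here the barrier in electronic energy above the separated molecules at B3LYP-D3(BJ)/def2-SVP in the gas phase for the cyanomethyl member, -4.9 kcal/mol, is lower than that for the difluoromethyl member, -3.7 kcal/mol.

Does the S4-C1 distance at the transition state go along with the barrier here?

In this pair the lower barrier in electronic energy above the separated molecules at ωB97M-V/def2-TZVP//B3LYP-D3(BJ)/def2-SVP in the gas phase goes with the shorter S4-C1 distance at the transition state.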